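Start with the groups on and next to the reacting atoms, and read them off this reaction: `N#C[C:4]1=[C:11](C#N)[C@@H:2]2[CH2:5][CH2:3][C@H:6]1[CH:10]=[C:9]2c1cccnc1>>N#C[c:4]1[c:11](C#N)[cH:2][c:9](-c2cccnc2)[cH:10][cH:6]1.[CH2:5]=[CH2:3]`. The step drawn here, read from left to right, is a retro-Diels-Alder loss of an alkene from a bicyclooctadiene to an arene.

Where do you look in `N#C[C:11]1=[C:4](C#N)[C@@H:6]2[CH:10]=[C:9](c3cccnc3)[C@H:2]1[CH2:5][CH2:3]2`? Look at the two bridgehead carbons, C2 and C6, each carrying one hydrogen, with three two-carbon bridges running between them. One bridge is made of the methylene carbons C5 and C3, with C5 on C2 and C3 on C6, and it carries hydrogens alone. Another bridge is the double bond C11-C4, with a cyano group on each of its carbons; C11 is bonded to C2, and C4 is bonded to C6. The remaining bridge is the double bond C10-C9: C9 is bonded to C2 and bears a pyridyl group through a ring carbon, while C10 is bonded to C6 and bears a hydrogen.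

Which bonds break? C2-C5 and C6-C3 break, and C5 and C3 leave as `[CH2:5]=[CH2:3]`, in which C3-C5 rises to a double bond. What do C2 and C6 become? They become members of the six-membered ring C2, C11, C4, C6, C10, C9 of `N#C[c:4]1[cH:6][cH:10][c:9](-c2cccnc2)[cH:2][c:11]1C#N`. C2-C11, C2-C9, C4-C6 and C6-C10 gain double-bond character, and C11-C4 and C10-C9 stand beside them as bonds of the arene ring. In that ring, C9 with its pyridyl group stands para to C4 and meta to C11.

Every barrier here is an electronic energy at B3LYP-D3(BJ)/def2-SVP; nothing was optimised in a solvent model: the gas-phase geometries are kept, and the energy in such a model is computed on them as they are; as its zero a barrier has the reactant at its lowest located minimum. This step has a barrier of 30.9 kcal/mol in the gas phase and one of 30.4 kcal/mol in a conductor-like polarizable continuum model of toluene; the shift with the change of medium is -0.5 kcal/mol. Across the 158 steps counted in this class, the shifts centre on a median of -0.4 kcal/mol, with eight of ten inside -0.6 kcal/mol to -0.1 kcal/mol; this step is one of the counted; it lies within that span. Should a further step of the class come up, to get the barrier in the conductor-like model of toluene, take 0.4 kcal/mol off the one in the gas phase; the margin that goes with the estimate is 0.3 kcal/mol, the farthest that the span runs from its median; the margin takes up the spread of the shift: how near a continuum model comes to a real solvent is another matter; with 0.3 kcal/mol of margin on 0.4 kcal/mol, eight cases of ten share the sign of the shift, while its size runs from -0.6 kcal/mol to -0.1 kcal/mol. Carried out on this step, the rule gives 30.9 kcal/mol less 0.4 kcal/mol, that is 30.5 kcal/mol; the calculation in the conductor-like model of toluene gives 30.4 kcal/mol; the gap, 0.1 kcal/mol, lies inside the margin; without the 0.4 kcal/mol of the rule the gap is 0.5 kcal/mol.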